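The bonds to be made and broken can be read from the two sides of the drawing: `C[SiH:4](C)[O:5]/[CH:8]=[CH:6]\[CH:9]=[N:7]\CC#N>>C[SiH:4](C)[N:7](CC#N)/[CH:9]=[CH:6]\[CH:8]=[O:5]`. N7-Si4 is the one to be made, and O5-Si4 is the one to be broken. As drawn, from left to right, this step is a 1,5-shift of a silyl group from oxygen to nitrogen.

What is the molecule on the left? It is a silyl enol ether and an imine in one open chain of five atoms, O5, C8, C6, C9 and N7. The silicon is bonded to O5 at one end of that chain, and N7 stands at the other end, doubly bonded to C9.

What is the molecule on the right? It is an open-chain enamine and aldehyde, with the silicon now on N7 and a carbonyl group at the O5 end.

How do the bonds inside the chain differ between the two sides? C8-O5 rises to a double bond, and C9-C6 rises to a double bond. C6-C8 drops to a single bond, and N7-C9 drops to a single bond.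

What sits at the reacting atoms? Si4 belongs to a dimethylsilyl group that carries one hydrogen. N7 bears a cyanomethyl group, and on the right it has three single bonds, one of them the new bond to Si4. O5 on the right is a carbonyl oxygen. Neither side has a formal charge.

The class is one in which one molecule becomes another; each reaction energy is the difference between the reactant and the product, each at its lowest located minimum: what the product side has, less what the reactant side has; the level is B3LYP-D3(BJ)/def2-SVP in the gas phase, for geometries and harmonic frequencies too. A correction of +0.7 kcal/mol leads from this step's reaction energy of 0.1 kcal/mol in electronic energy to 0.8 kcal/mol with zero-point energy. Zero-point energy is what vibrations hold even at absolute zero; as many molecules leave as entered, and what changes is how stiff the vibrations are. Across all classes, over 14,077 computed steps in which one molecule becomes another (none larger than 26 non-hydrogen atoms), the middle one of the corrections is 0.0 kcal/mol; four in five stay between -0.9 kcal/mol and +1.8 kcal/mol; a step of an unknown class can go by its electronic reaction energy alone, give or take 1.8 kcal/mol. Narrowed to this class (66 counted steps) the median correction is +0.7 kcal/mol and four in five fall between +0.3 kcal/mol and +1.0 kcal/mol; this step's own correction lies inside that range. Knowing the class sharpens the estimate: add 0.7 kcal/mol to the electronic reaction energy of a further step to reach the one with zero-point energy, margin 0.4 kcal/mol, that range's farthest reach from its median; the margins told here describe the correction's spread, not the reaction energy's accuracy. Worked on this step, the rule by the count of molecules keeps 0.1 kcal/mol; computed: 0.8 kcal/mol; 0.7 kcal/mol apart, inside the count's margin of 1.8 kcal/mol. With the class's median, 0.1 kcal/mol plus 0.7 kcal/mol, the estimate for this step, 0.8 kcal/mol, meets the computed value to the tenth; the nearer estimate is the class's.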